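On seeing the structures, the forecaster pictured the double bond of the alkene slipping into the single bond between the enol carbon and the amide carbon. The reaction as drawn is `C=[C:4](O)[C:6](N)=O.C[CH:5]=[CH2:3]>>C=[C:4](O)[CH:5](C)[CH2:3][C:6](N)=O`, and partner A is `C=[C:4](O)[C:6](N)=O`, which bears C4 and C6, and partner B is `[CH2:3]=[CH:5]C`, which bears C3 and C5. Read off the drawing, C5-C4 forms, C3-C6 forms and C6-C4 breaks, so the reacting atoms C3, C5, C4 and C6 close a ring of four atoms at the transition state.

How high would the barrier be? The forecaster reasoned that a four-centre insertion with only carbon atoms in the ring should be costly. It reasoned that the bonds involved are strong, that the overlap of the orbitals would be poor, and that no heteroatom would ease the exchange. The forecaster argued that the amide nitrogen should blunt the electrophilic character of C6, and it thought that the enol hydroxyl group would help only slightly.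

What lengths would the changing bonds have? The forecaster thought that any positive character on the alkene would sit best on the carbon that bears the methyl group. The terminal carbon was therefore expected to reach for the amide carbon while the other contact waited. The forecaster assumed that the old bond to the amide carbon would have to stretch a good deal to make room, and it pictured that bond as elongated yet unsevered. The new contact of the terminal carbon was expected to be still longer than a normal single bond.

Where along the way would the saddle point lie? The forecaster judged that it should stand roughly midway between reactants and product in bond progress.

Now the calculation, beginning with the geometry of the four-membered ring. The optimised saddle point has C3-C6 at 1.65 Å at the transition state, against C3-C6 at 1.52 Å at the product end of the path. For this forming bond, the blind forecast of 2.15 Å for C3-C6 at the transition state came out 0.50 Å too long.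

The next question is the bond that has to go. It starts with C6-C4 at 1.51 Å at the reactant end of the path and is found with C6-C4 at 1.74 Å at the transition state. The forecast of 1.95 Å for C6-C4 came out 0.21 Å too long.

The remaining contact of the ring is the one to the enol carbon. Here C5-C4 at the transition state, 2.17 Å, is longer than C3-C6, 1.65 Å.

How far has each bond come? A convention is needed here: by bond order is meant the Wiberg bond order in the IAO basis, by charge the IAO charge. On that measure C3-C6 has made 77% of its change in bond order at the transition state, while C6-C4 has made 31% of its change in bond order. For the third bond, C5-C4 has made 28% of its change in bond order. The sequence on the way through the saddle point is given as follows: along the path C5-C4 lags behind C3-C6, and along the path C3-C6 changes before C6-C4. The unevenness of the three changes is expressed by a synchronicity of 0.65 at the transition state.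

Does charge pass between the two molecules on the way? By the computed charges, partner B has given up 0.30 e of charge at the transition state. On the methyl-bearing carbon the computed values are -0.11 e on C5 at the reactant end of the path and 0.08 e on C5 at the transition state.

What moves in the vibration that carries the system over the top? The saddle point has a single imaginary frequency of 930i cm-1, and C6-C4 makes up 44% of the stretching of the three forming and breaking bonds in the imaginary mode.

Where, then, does the saddle point stand between the two ends? Over the ring as a whole, the three forming and breaking bonds have made 45% of their change in bond order on average at the transition state. On its position, the blind forecast that the transition state would be central holds: this is a central transition state.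

The energy is the remaining question, and its convention comes before any value: energies are given in electronic energy at B3LYP-D3(BJ)/def2-SVP in the gas phase, unless something else is named, and a barrier is counted from the complex of the two partners. The product side of the path is described by a -22.8 kcal/mol reaction energy in electronic energy between the minima at the two ends of the path at B3LYP-D3(BJ)/def2-SVP in the gas phase. The climb to the four-membered ring comes out as an 83.0 kcal/mol barrier in electronic energy above the complex of the two partners at B3LYP-D3(BJ)/def2-SVP in the gas phase. Set against that number, the blind forecast of 40.0 kcal/mol for the barrier in electronic energy above the complex of the two partners at B3LYP-D3(BJ)/def2-SVP in the gas phase came out 43.0 kcal/mol too low.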